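`O=[c:7]1[o:3][c:8](-c2ccc(F)cc2)[n:4][s:6]1`

Two bonds have to break, C8-O3 and S6-C7, in `O=[c:7]1[o:3][c:8](-c2ccc(F)cc2)[n:4][s:6]1>>O=[C:7]=[O:3].Fc1ccc([C:8]#[N+:4][S-:6])cc1`.

As drawn, from left to right, this step is a loss of carbon dioxide from a 1,3,4-oxathiazol-2-one to a nitrile sulfide.

What stands on the left? The reactant `O=c1oc(-c2ccc(F)cc2)ns1` is a single five-membered ring of two carbons, one oxygen, one nitrogen and one sulfur, with a further oxygen outside the ring.

What sits at the reacting atoms? C7 lies between O3 and S6 and carries the outer oxygen as a carbonyl group. C8 lies between O3 and N4 and carries a phenyl ring with fluorine at the para position. S6 has N4 as its other ring neighbour.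

What stands on the right? There are two separate molecules. The first, `O=[C:7]=[O:3]`, is carbon dioxide, built from C7, O3 and the outer oxygen. The second, `Fc1ccc([C:8]#[N+:4][S-:6])cc1`, is an open chain of C8, N4 and S6, with the fluorophenyl ring on C8, a formal positive charge on N4 and a formal negative charge on S6.

Does a bond form between atoms that were apart on the left? None does. The new bonding lies between neighbours: C7-O3 rises to a double bond, and C8-N4 rises to a triple bond.

Only the level of the energy changes: the geometries are those of B3LYP-D3(BJ)/def2-SVP; the energies are electronic, in the gas phase; each reaction energy is taken between the separate, relaxed molecules of the two sides.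

This step's reaction energy is 17.7 kcal/mol at M06-2X/def2-TZVP and 22.3 kcal/mol at ωB97M-V/def2-TZVP; that is a shift of +4.6 kcal/mol.

Over 261 counted steps of this class, the median shift is +4.7 kcal/mol, with eight of ten between +4.4 kcal/mol and +5.0 kcal/mol; this step is among those counted and lies inside that span.

Given a further step of the class, add 4.7 kcal/mol to the value at M06-2X/def2-TZVP, and the result estimates its reaction energy at ωB97M-V/def2-TZVP; the margin is 0.3 kcal/mol (how far the span above reaches from its median); the margin is on the shift between the two levels alone, not on how accurate either level is.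

This step by the rule: 17.7 kcal/mol plus 4.7 kcal/mol comes to 22.4 kcal/mol; the calculation at ωB97M-V/def2-TZVP has 22.3 kcal/mol, 0.1 kcal/mol away, inside the margin.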